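I start with what is drawn. `C[Si](C)(C)[C@@H:6]1[C:9](=O)[CH:2]=[C:3]1F` is a four-membered ring holding a ketone and one double bond. C6 carries the trimethylsilyl group and a hydrogen. C9 is the carbonyl carbon, bonded to C6 on one side and to C2 on the other. C2 carries a hydrogen and is double-bonded to C3. C3 carries the fluorine and is bonded to C6.

What has to change? I read the product and commit. C9-C6 breaks. C3-C6 rises to a double bond. C2-C3 drops to a single bond. C9-C2 rises to a double bond. So the ring opens to a chain ending in a ketene.

The Z-alkene path is `C[Si](C)(C)[C@@H:6]1[C:9](=O)[CH:2]=[C:3]1F>>C[Si](C)(C)/[CH:6]=[C:3](\F)[CH:2]=[C:9]=O`. The E-alkene path is `C[Si](C)(C)[C@H:6]1[C:9](=O)[CH:2]=[C:3]1F>>C[Si](C)(C)/[CH:6]=[C:3](/F)[CH:2]=[C:9]=O`. The two reactant drawings are mirror images, and either enantiomer can take either path. The two paths share these four changes. What sets them apart is the geometry of the alkene in the product.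

What would one expect from the structures alone? The forecaster pictured the two paths as two senses of rotation at C6 during the ring opening. It reasoned that the trimethylsilyl group would turn outward on the Z-alkene path, away from the ketene arm. It reasoned that the same group would turn inward on the E-alkene path, into the hydrogen on C2 and the ketene unit. The forecaster thought that a low-lying acceptor orbital on silicon would pull the group inward to some degree. It judged that the three methyl groups on silicon would make the inward turn costly all the same. The forecaster judged that the push outward would outweigh the pull inward. The forecaster expected that the Z-alkene path would have the lower barrier. The forecaster expected that the E-alkene path would lie above it by a definite gap.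

What follows is electronic energy at ωB97M-V/def2-TZVP on geometries from B3LYP-D3(BJ)/def2-SVP in the gas phase wherever nothing else is named, with each barrier counted from the reactant at its lowest located minimum.

Now the barriers. The blind forecast that the Z-alkene path would have the lower barrier does not hold: the barrier in electronic energy above the reactant at its lowest located minimum at ωB97M-V/def2-TZVP//B3LYP-D3(BJ)/def2-SVP in the gas phase on the E-alkene path, 20.7 kcal/mol, is lower than that on the Z-alkene path, 24.0 kcal/mol. On the size of the separation, the blind forecast of 2.0 kcal/mol for the gap by which the Z-alkene path would lie below the other, both barriers taken in electronic energy above the reactant at its lowest located minimum at ωB97M-V/def2-TZVP//B3LYP-D3(BJ)/def2-SVP in the gas phase, came out 5.3 kcal/mol too large.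

I take the two barriers and set them side by side. The barrier in electronic energy above the reactant at its lowest located minimum at ωB97M-V/def2-TZVP//B3LYP-D3(BJ)/def2-SVP in the gas phase of the Z-alkene path lies 3.3 kcal/mol above that of the E-alkene path. With that gap in hand, the E-alkene path is favoured over the Z-alkene path, of the paths computed.

Now the transition states themselves. Bond orders are Wiberg bond orders in the IAO basis and charges are IAO charges, at B3LYP-D3(BJ)/def2-SVP. The transition state is central in both paths.

The charges I want sit at the two ends of the breaking bond, on C9 and on C6. The two paths are about the same in the charge on C9 and the charge on C6, all at the transition state.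

Then the products. The reaction energy in electronic energy between the separate, relaxed molecules of the two sides at ωB97M-V/def2-TZVP//B3LYP-D3(BJ)/def2-SVP in the gas phase on the Z-alkene path, -3.8 kcal/mol, is lower than that on the E-alkene path, -2.6 kcal/mol.

The two barriers get one further check. The barrier in electronic energy above the reactant at its lowest located minimum at B3LYP-D3(BJ)/def2-SVP in the gas phase on the Z-alkene path, 20.8 kcal/mol, is higher than that on the E-alkene path, 18.2 kcal/mol.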